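The bond that has to be made in `CCc1ccc(/[N:9]=[CH:3]/[C:1](C)=[N+:7]=[N-:4])cc1>>CCc1ccc(-[n:9]2[cH:3][c:1](C)[n:7][n:4]2)cc1` is N9-N4, and no bond is drawn as broken. The step drawn here, read from left to right, is a ring closure of an alpha-diazoimine to a 1,2,3-triazole. The reactant is an open chain on a benzene ring. That ring carries an ethyl group and, para to it, the imine nitrogen N9. N9 is doubly bonded to C3, a carbon that bears one hydrogen and is singly bonded to C1. C1 carries a methyl group and the diazo group, whose inner nitrogen N7 bears the formal positive charge and whose terminal nitrogen N4 bears the formal negative charge. N9 and N4 are the ends of the five-atom chain N9, C3, C1, N7, N4, so the new bond closes a five-membered ring, and the product has no formal charges. In its Kekulé form, C3-C1 rises to a double bond and N9-C3 and C1-N7 drop to single bonds. In the new ring, N9 bears the aryl group, C3 its hydrogen and C1 its methyl group, while N7 and N4 carry no substituent. B3LYP-D3(BJ)/def2-SVP, gas phase, for energies, geometries and harmonic frequencies alike; in this class one molecule passes through the saddle point, and both barriers count from the minimum at the reactant end of the path. Zero-point energy is what a molecule's vibrations keep at absolute zero; a barrier takes in its change from starting point to saddle point. For this step the calculation gives 6.6 kcal/mol in electronic energy and 6.4 kcal/mol with zero-point energy: its correction is -0.2 kcal/mol. Counted over 38 of the class's steps, the correction has a median of -0.2 kcal/mol; the middle four fifths reach from -0.3 kcal/mol to -0.1 kcal/mol; the step told here lies inside that range. On a further step of the class take 0.2 kcal/mol off the electronic barrier and keep a margin of 0.1 kcal/mol: that held in at least four of five counted steps. Checked on this step itself: 6.4 kcal/mol from the rule, 6.4 kcal/mol from the calculation, a distance of 0.0 kcal/mol, inside the margin.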